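A: Two bonds have to break in `CC[C@@]1(C)C[C@@H:5]2[CH:7]=[N:2][C@@:1]1(C)[N:6]=[N:4]2>>CC[C@@]1(C)C[CH:5]=[CH:7][N:2]=[C:1]1C.[N:4]#[N:6]`: C1-N6 and N4-C5.

B: And which bonds form?

A: No bond joins atoms that were apart in the reactant. Four bonds between atoms already joined change their order instead.

B: Where do the breaking bonds stand in the skeleton?

A: C1 and C5 are the bridgeheads of a bicycle with three bridges of two atoms each. One bridge is N6 and N4, a second is N2 and C7, and the third is a methylene group on C5 joined to a quaternary carbon on C1.

B: So both breaking bonds belong to one bridge?

A: Yes. N6 is bonded to C1, N4 is bonded to C5, and N6 and N4 share a double bond. Cutting both ends releases that bridge as `[N:4]#[N:6]`, and N6-N4 becomes a triple bond.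

B: What remains of the bicycle?

A: What remains is `CC[C@@]1(C)C[CH:5]=[CH:7][N:2]=[C:1]1C`, a six-membered ring of C1, N2, C7, C5, the methylene group and the quaternary carbon.

B: How do the bonds in that ring change?

A: C1 has one neighbour fewer, and C1-N2 rises to a double bond. C5 also has one neighbour fewer, and C5-C7 rises to a double bond. C7-N2 drops to a single bond. The ring then holds two double bonds, linked through C7-N2.

B: And the substituents?

A: The ethyl and methyl groups on the quaternary carbon are carried through unchanged. C1 keeps its methyl group and C5 keeps its hydrogen.

B: How high is the barrier to this loss of the nitrogen bridge?

A: No structure was relaxed in a solvent: each number there rests on single points at the gas-phase geometries and is set against the gas phase; energies are electronic, at B3LYP-D3(BJ)/def2-SVP, the barrier counted from the minimum at the reactant end of the path; 0.5 kcal/mol or less counts as about the same. In the calculation, the cleavage of the bicycle comes with a barrier of 6.9 kcal/mol in the gas phase.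

B: The conductor-like model raises the barrier by 1.8 kcal/mol in acetonitrile and raises it by 1.0 kcal/mol in toluene.

A: SMD raises the barrier by 2.2 kcal/mol in acetonitrile and raises it by 1.1 kcal/mol in toluene.

B: For each solvent the two continuum models, the conductor-like one and SMD, give barriers within 0.5 kcal/mol of each other.

A: Charges are IAO charges.

B: The labelled atoms are the bridgeheads C1 and C5, N6 and N4 of the nitrogen bridge, and N2 and C7 of the carbon-nitrogen bridge; C1-N6 and N4-C5 break, while C1-N2, N6-N4, C5-C7 and C7-N2 change their order.

A: At the transition state the labelled atoms bear about as much charge, signs aside, as at the reactant end of the path. In every 100 steps computed alike whose labelled atoms bear about as much charge, signs aside, at the transition state, acetonitrile in the conductor-like model lowers the barrier in 51, raises it in 16 and leaves it about the same in 33: this step belongs to the 16 with the higher barrier; in SMD acetonitrile raises this step's barrier.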